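Nitrone pair, one group changed. Start with the drawing. `C1CC1[N+:7](=[CH2:1])[O-:6]` has a cyclopropyl group on N7, and N7 is bonded to both C1 and O6, the two nitrone atoms that take on new bonds. C1 is a bare methylene end, O6 carries the formal negative charge and N7 the positive one. The partner in both reactions is `FC(F)C[C:8]#[CH:4]`, a terminal alkyne: C4 bears the hydrogen and C8 bears the difluoroethyl chain. The other member, `COC(=O)C[N+:7](=[CH2:1])[O-:6]`, has a (methoxycarbonyl)methyl group on N7 and is identical everywhere else. So the varied group stands next to the reacting atoms and on neither of them. The reaction as drawn: `C1CC1[N+:7](=[CH2:1])[O-:6].FC(F)C[C:8]#[CH:4]>>FC(F)C[C:8]1=[CH:4][O:6][N:7](C2CC2)[CH2:1]1`. C1-C8 forms, O6-C4 forms, and a ring of five atoms closes, holding N7, C1, C8, C4 and O6.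

The forecaster reasoned that the cyclopropyl group would be a mild donor and would make the nitrone a slightly better nucleophile toward the alkyne terminus. It expected the ester group to withdraw density from the nitrone through induction and to weaken the main interaction with the alkyne. It reasoned that the separated ester nitrone would give up part of an intramolecular contact at the transition state. The forecaster concluded that the cyclopropyl member would have the lower barrier and that a definite gap would separate the two.

What follows is electronic energy at ωB97M-V/def2-TZVP on geometries from B3LYP-D3(BJ)/def2-SVP in the gas phase, with each barrier counted from the separated molecules, wherever nothing else is named. The blind forecast that the cyclopropyl member would have the lower barrier does not hold: the barrier in electronic energy above the separated molecules at ωB97M-V/def2-TZVP//B3LYP-D3(BJ)/def2-SVP in the gas phase for the cyclopropyl member, 13.8 kcal/mol, is higher than that for the (methoxycarbonyl)methyl member, 10.9 kcal/mol. As for the size of the gap, the blind forecast of 2.0 kcal/mol for the gap by which the cyclopropyl member would lie below the other, both barriers taken in electronic energy above the separated molecules at ωB97M-V/def2-TZVP//B3LYP-D3(BJ)/def2-SVP in the gas phase, came out 4.9 kcal/mol too large. With the (methoxycarbonyl)methyl group on N7, the barrier in electronic energy above the separated molecules at ωB97M-V/def2-TZVP//B3LYP-D3(BJ)/def2-SVP in the gas phase of the (methoxycarbonyl)methyl member lies 2.9 kcal/mol below that of the cyclopropyl member. For reference, the barrier in electronic energy above the separated molecules at B3LYP-D3(BJ)/def2-SVP in the gas phase for the cyclopropyl member, 8.3 kcal/mol, is higher than that for the (methoxycarbonyl)methyl member, 3.6 kcal/mol.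

Now each transition state, one bond at a time. Start with C1-C8, which joins the methylene end beside N7 to the alkyne carbon with the chain. C1-C8 at the transition state of the cyclopropyl member, 2.14 Å, is shorter than that bond at the transition state of the (methoxycarbonyl)methyl member, 2.23 Å. The bond orders are of Wiberg's kind, in the IAO basis, at B3LYP-D3(BJ)/def2-SVP. Then O6-C4, the bond at the other atom beside N7, and the progress of both bonds. The two members are about the same in the O6-C4 distance, the share of its change in bond order that C1-C8 has made and the share of its change in bond order that O6-C4 has made, all at the transition state. C1-C8 and O6-C4 are about equally far along at the transition state of the (methoxycarbonyl)methyl member. For the position on the path, the transition state is early in both members.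

The step ends at `FC(F)CC1=CON(C2CC2)C1` for the cyclopropyl member and at `COC(=O)CN1CC(CC(F)F)=CO1` for the other. The reaction energy in electronic energy between the separate, relaxed molecules of the two sides at ωB97M-V/def2-TZVP//B3LYP-D3(BJ)/def2-SVP in the gas phase for the (methoxycarbonyl)methyl member, -54.7 kcal/mol, is lower than that for the cyclopropyl member, -51.2 kcal/mol.

Does the C1-C8 distance at the transition state go along with the barrier in this pair?

In this pair the lower barrier in electronic energy above the separated molecules at ωB97M-V/def2-TZVP//B3LYP-D3(BJ)/def2-SVP in the gas phase goes with the longer C1-C8 distance at the transition state.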